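`C/[CH:4]=[N+:3](/C)[O-:7].C[C:2](C)=[N:9]C(F)(F)F`

The carbon end of the nitrone, C4, bears one hydrogen and a methyl group and is joined by a double bond to N3, which bears a methyl group of its own and O7. N3 carries the formal positive charge and O7 the formal negative charge. In the imine, C2 bears two methyl groups and is joined by a double bond to N9, which bears a trifluoromethyl group. With its reacting atoms labelled, the reaction is `C/[CH:4]=[N+:3](/C)[O-:7].C[C:2](C)=[N:9]C(F)(F)F>>C[C@@H:4]1[N:3](C)[O:7][N:9](C(F)(F)F)[C:2]1(C)C`. As drawn, from left to right, this step is a 1,3-dipolar cycloaddition of a nitrone to an imine. This way round is one of two ways in which these two partners could add; calculation alone does not settle which way such partners take in an experiment. Two bonds form: C4-C2 joins the carbon of the nitrone to the carbon of the imine, and O7-N9 joins the oxygen of the nitrone to the nitrogen of the imine. C4-N3 drops to a single bond, and C2-N9 drops to a single bond. The transition state is the exo one, and at this saddle point the reacting atoms form a ring of five atoms. The product is a saturated five-membered ring with O7 between N3 and N9, and it carries no formal charge. C4 is a stereocentre in the product as drawn. Barriers are told in electronic energy, at B3LYP-D3(BJ)/def2-SVP; each barrier stands above the separated molecules; nothing was optimised in a solvent model: the gas-phase geometries are kept, and the energy in such a model is computed on them as they are. For this step the calculation gives a barrier of 22.5 kcal/mol in a conductor-like polarizable continuum model of acetonitrile and of 21.6 kcal/mol in the SMD (solvation model based on density) continuum model of acetonitrile, and the shift is -0.9 kcal/mol. Looking at all 65 counted steps of this class, the shift of the barrier has -1.1 kcal/mol as its median and -1.7 kcal/mol to -0.6 kcal/mol as the span of eight in ten; this step does not belong to those counted and lies within that span; like most steps that carry a note of their own, this step was left out of the count. Should a further step of the class come up, the class's rule gives that step's barrier in the SMD model of acetonitrile as the one in the conductor-like model of acetonitrile less 1.1 kcal/mol, in most cases within 0.6 kcal/mol, the farthest that the span runs from its median; no error of a continuum model is in that margin, only the spread of the shift; at 0.6 kcal/mol the margin is over half of the median's 1.1 kcal/mol: the rule says which way the barrier shifts rather than how far. Carried out on this step, the rule gives 22.5 kcal/mol less 1.1 kcal/mol, that is 21.4 kcal/mol, while the SMD model of acetonitrile gives 21.6 kcal/mol, and that leaves 0.2 kcal/mol, inside the margin; without the 1.1 kcal/mol of the rule the gap is 0.9 kcal/mol.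

How often such an estimate holds was counted on some computed cases of the class; for further cases it may hold less often.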